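What happens to the bonds in the step `C[C:5](=[CH2:4])[CH2:8][O:3][S@@:9](=O)c1ccccc1F>>C[C:5]([CH2:4][S:9](=O)(c1ccccc1F)=[O:3])=[CH2:8]`, and how high is its barrier?

The bonds change in a ring of five atoms: S9, O3, C8, C5 and C4. As drawn, from left to right, this step is a [2,3] rearrangement of an allyl sulfinate to an allyl sulfone. The C4-S9 bond forms and the C8-O3 bond breaks. Within the same ring, C5-C8 rises to a double bond, C4-C5 drops to a single bond, and O3-S9 rises to a double bond. S9 also bears a second oxygen and the fluorophenyl ring, and C5 bears a methyl group. C4 and C8 carry only hydrogens besides their ring bonds. Two questions stay open from the drawing: do C4-S9 and C8-O3 change at the same time, or does one of them run ahead, and where does the charge go as oxygen parts from carbon?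

The saddle point, with a single imaginary frequency of 316i cm-1, has C4-S9 at 2.52 Å and C8-O3 at 2.11 Å at the transition state. The carbon-oxygen bond starts from a C8-O3 distance of 1.44 Å at the reactant end of the path, and the carbon-sulfur bond ends at a C4-S9 distance of 1.83 Å at the product end of the path.

How far has each bond come? Bond orders are Wiberg bond orders in the IAO basis and charges are IAO charges, at B3LYP-D3(BJ)/def2-SVP. C4-S9 stands at 30% of its change in bond order at the transition state, and C8-O3 stands at 65% of its change in bond order. As for the sequence, along the path C8-O3 changes before C4-S9. The path runs in one stage, with a synchronicity of 0.63 at the transition state. Which bond carries the motion across the saddle point? Of the stretching of the two forming and breaking bonds in the imaginary mode, C8-O3 makes up 82%.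

Where between the two ends does this structure lie? The two forming and breaking bonds have made 47% of their change in bond order on average at the transition state, and this is a central transition state.

Now the charge. The calculation sets O3 with a charge of -0.57 e at the reactant end of the path beside O3 with a charge of -0.75 e at the transition state. For sulfur, the pair is S9 with a charge of 1.25 e at the reactant end of the path and S9 with a charge of 1.46 e at the transition state.

How high is the climb, and where does the step end? Energies are given in electronic energy with zero-point energy at ωB97M-V/def2-TZVP//B3LYP-D3(BJ)/def2-SVP in the gas phase and a barrier is counted from the minimum at the reactant end of the path, unless something else is named. The computed step has a barrier of 36.1 kcal/mol at ωB97M-V/def2-TZVP//B3LYP-D3(BJ)/def2-SVP in the gas phase, in electronic energy with zero-point energy, above the minimum at the reactant end of the path. Its end point comes with a reaction energy of -7.8 kcal/mol at ωB97M-V/def2-TZVP//B3LYP-D3(BJ)/def2-SVP in the gas phase, in electronic energy with zero-point energy, between the minima at the two ends of the path.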